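`CCN=[C:4]=[N:9]C.C[C:3](=[O:7])[OH:8]`

A methyl group sits on N9 of the carbodiimide `CCN=[C:4]=[N:9]C`, an ethyl group sits on its other nitrogen, and C4 stands between the two nitrogens with a double bond to each. The carboxylic acid `C[C:3](=[O:7])[OH:8]` bears a methyl group on C3, its carbonyl oxygen is O7, and H8 sits on O8. The single product is `CC/N=[C:4](/[NH:9]C)[O:7][C:3](C)=[O:8]`. As drawn, from left to right, this step is an addition of a carboxylic acid to a carbodiimide over a ring of six, giving the O-acylisourea. The two molecules join with no atom lost, so every atom of both stands in the product. Two bonds are new on the product side: C4-O7, which links the carbonyl oxygen of the acid to the central carbon of the carbodiimide, and N9-H8, which places the acid's hydrogen on the methyl-bearing nitrogen. O8-H8 is gone. N9-C4 drops to a single bond. O7-C3 drops to a single bond, and C3-O8 rises to a double bond. O8 is the carbonyl oxygen of the product, and O7 bridges C3 and C4. The product is drawn with the ethyl group and N9 on opposite sides of the carbon-nitrogen double bond at C4. No atom on either side is drawn with a formal charge. A reaction energy here is the product side's energy less the reactant side's, taken between the separate, relaxed molecules of the two sides; a single level serves throughout, B3LYP-D3(BJ)/def2-SVP in the gas phase, for geometries and harmonic frequencies too; throughout this class two molecules become one. A correction of +2.9 kcal/mol leads from this step's reaction energy of -20.9 kcal/mol in electronic energy to -18.0 kcal/mol with zero-point energy. Zero-point energy is what vibrations hold even at absolute zero; two molecules end as one, so free motion has turned into further vibrations, and the product side holds more zero-point energy. Over all 22,029 computed steps in which two molecules become one, whatever their class, none larger than 28 non-hydrogen atoms, the median correction is +4.5 kcal/mol, four in five from +3.4 kcal/mol to +5.6 kcal/mol; for a similar step of a class not counted here: add 4.5 kcal/mol to its electronic reaction energy; margin 1.1 kcal/mol. That margin comes from the classes counted, most of them cycloadditions, and holds less often outside them. +2.6 kcal/mol is the median correction of 49 counted steps of this one class; four in five of them lie from +2.4 kcal/mol to +2.9 kcal/mol; this step's own correction lies at the upper end of that range. The finer rule puts the reaction energy with zero-point energy of a further step of the class at its electronic reaction energy plus 2.6 kcal/mol, margin 0.3 kcal/mol, that range's farthest reach from its median; the margins told here describe the correction's spread, not the reaction energy's accuracy. For this step the coarser estimate is -16.4 kcal/mol, the computed value -18.0 kcal/mol: 1.6 kcal/mol away, outside the coarser rule's margin of 1.1 kcal/mol. With the class's median instead, -20.9 kcal/mol plus 2.6 kcal/mol makes -18.3 kcal/mol, 0.3 kcal/mol away from the computed -18.0 kcal/mol, inside the class's margin of 0.3 kcal/mol; here the class's rule comes nearer.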